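What could the forecaster see? Only the drawn structures, the list of bonds that change, and the method to be used. The reactants are `[C-]#[O+]` and `C/C(=N/N)N(C)O`, the product is `C/C(=N/N)C(=O)N(C)O`, and the labelled step is `[C-:8]#[O+:5].C/[C:2](=N/N)[N:1](C)O>>C/[C:2](=N/N)[C:8](=[O:5])[N:1](C)O`. No energy, no length and no bond order of the calculation lay before it.

What do the structures themselves say? C8-C2 forms, N1-C8 forms, and N1-C2 breaks. The carbon of the small reactant is therefore set between two atoms that were bonded to each other, and C8, C2 and N1 make a ring of three atoms at the transition state.

How high did the forecaster think the barrier would be? The forecaster reasoned that nothing mediates the insertion, so the three atoms would have to rearrange in a single triangular arrangement. It reasoned that the multiple bond of the small reactant would have to be partly given up, and that the conjugation of the lone pair on the nitrogen with the neighbouring carbon would be lost. A costly step was expected.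

Which lengths did it expect? The forecaster thought the lone pair on the nitrogen should be the most nucleophilic site, so that it would engage the incoming carbon most completely. The new carbon-nitrogen bond was expected to look like a stretched single bond. The forecaster held that the hydrazone-bearing carbon would shift reluctantly, so that the new carbon-carbon bond should still be long.

Where between the two sides did it place the transition state? The forecaster judged that the reorganisation of the bonds as a whole would stand near the middle.

What does the saddle point look like in the calculation? The geometry shows lengths of 1.99 Å for C8-C2 and 1.51 Å for N1-C8 and 1.90 Å for N1-C2 at the transition state.

How are the changes in bonding counted? Throughout, bond orders are Wiberg bond orders in the IAO basis and charges are IAO charges, at B3LYP-D3(BJ)/def2-SVP on the data set's geometries. On how far each bond has come: C8-C2 stands at 39% of its change in bond order at the transition state, and N1-C8 stands at 73% of its change in bond order. For the breaking bond, N1-C2 stands at 56% of its change in bond order. Over the triangle, on average the three forming and breaking bonds stand at 56% of their change in bond order.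

What about the energies? For these, energies are given in electronic energy at B3LYP-D3/TZVP in the gas phase, unless something else is named, and a barrier is counted from the separate reactants, each as the data set optimised it on its own. The energies are the RGD1 data set's own, at B3LYP-D3/TZVP; the set assigned the saddle point to this reaction with a trained classifier and reports no path followed from it at a DFT level; bond orders and charges are ours, at B3LYP-D3(BJ)/def2-SVP on the data set's geometries. The calculation gives a 58.2 kcal/mol barrier in electronic energy at B3LYP-D3/TZVP in the gas phase (above the separate reactants, each as the data set optimised it on its own). For the balance of the two sides it gives a reaction energy of -19.4 kcal/mol in electronic energy at B3LYP-D3/TZVP in the gas phase (between the molecules of the two sides, each as the data set optimised it on its own). For the way back it gives a reverse barrier of 77.6 kcal/mol in electronic energy at B3LYP-D3/TZVP in the gas phase (above the product as the data set optimised it on its own).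

What became of each guess? On the height: the blind forecast of 42.0 kcal/mol for the barrier in electronic energy at B3LYP-D3/TZVP in the gas phase (above the separate reactants, each as the data set optimised it on its own) came out 16.2 kcal/mol too low. On the new carbon-carbon bond: the blind forecast of 2.05 Å for C8-C2 at the transition state came out 0.06 Å too long, which counts as a hit. On the new carbon-nitrogen bond: the forecast of 1.55 Å for N1-C8 came out 0.04 Å too long, which counts as a hit. On the place of the saddle point: the blind forecast that the transition state would be central holds: the saddle point is central.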